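Two bonds have to break in `C[C@@:8]12C[C@@H](C3CCC3)[C@@H:4]([N:7]=[N:2]1)[N:1]=[N:5]2>>C[C:8]1=[N:2][N:7]=[CH:4][C@H](C2CCC2)C1.[N:1]#[N:5]`: C8-N5 and N1-C4. The step drawn here, read from left to right, is a retro-Diels-Alder loss of dinitrogen from the bicyclic adduct of an azine and an alkene. The reactant `C[C@:8]12C[C@@H](C3CCC3)[C@H:4]([N:1]=[N:5]1)[N:7]=[N:2]2` is a bicycle with C8 and C4 as its bridgeheads, and three two-atom bridges run between them: N2 and N7 joined by a double bond, N5 and N1 joined by a double bond, and a carbon pair made up of a methylene group on C8 and, on C4, a ring carbon that bears the cyclobutyl group. Beyond its two nitrogens and the methylene group, C8 carries a methyl group; C4 carries a hydrogen beside its two nitrogens and that ring carbon. Atoms N1 and N5 depart: N5-N1 rises to a triple bond, giving dinitrogen, `N#N`. In the six-membered ring of `C[C:8]1=[N:2][N:7]=[CH:4][C@H](C2CCC2)C1`, C8-N2 and C4-N7 each rise to a double bond and N7-N2 drops to a single bond, which leaves C8 with its methyl group and C4 with its hydrogen, each now a carbon of a carbon-nitrogen double bond. On geometries from B3LYP-D3(BJ)/def2-SVP throughout: electronic energies in the gas phase, with barriers from the reactant at its lowest located minimum. From B3LYP-D3(BJ)/def2-SVP to ωB97M-V/def2-TZVP this step's barrier goes from 9.9 kcal/mol to 12.8 kcal/mol: by +2.9 kcal/mol. Of its class 376 steps are computed alike: for them that move has a median of +3.3 kcal/mol, and eight of ten lie between +2.8 kcal/mol and +3.8 kcal/mol: this step lies inside that span. For a next step of this class computed alike, add the class's median to its barrier at B3LYP-D3(BJ)/def2-SVP and allow 0.5 kcal/mol either way for the barrier at ωB97M-V/def2-TZVP: it held in eight of ten or more of these steps. With nothing added this step's barrier at B3LYP-D3(BJ)/def2-SVP lies 2.9 kcal/mol from the one at ωB97M-V/def2-TZVP; the class's median brings it to 13.2 kcal/mol, which is 0.4 kcal/mol off: within the allowance. This step belongs to the 376 steps counted.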